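`Fc1cc(F)cc([C@H:9]2[CH:5]=[CH:1][O:3]2)c1>>Fc1cc(F)cc(/[CH:9]=[CH:5]/[CH:1]=[O:3])c1`

`C[Si](C)(C)[C@H:9]1[CH:5]=[CH:1][O:3]1>>C[Si](C)(C)/[CH:9]=[CH:5]/[CH:1]=[O:3]`

Each of the two reactions drawn here, read from left to right, is a four-electron ring opening of a 2H-oxete.

Both reactions start from the same four-membered ring of one oxygen and three carbons, and both open it at the same bond. In each reactant O3 is bonded to C1 and C9, C1 is double-bonded to C5, and C5 is bonded to C9, which also carries one hydrogen and is a stereocentre. One ring bond breaks, O3-C9, and no new connection between atoms appears. The three remaining ring bonds change in kind: O3-C1 rises to a double bond, C5-C9 rises to a double bond, and C1-C5 drops to a single bond. The atoms O3, C1, C5 and C9 stay connected in that sequence, now as an open chain. The one group that is changed stands directly on C9, an atom of the bond that breaks. In the 3,5-difluorophenyl member it is a benzene ring attached through one ring carbon, with fluorine at both positions meta to that carbon, and the fluorines stand four bonds from C9. In the trimethylsilyl member it is a silicon atom bearing three methyl groups, and the silicon is bonded to C9. Each product is an unsaturated aldehyde with C1 as its carbonyl carbon and O3 as its carbonyl oxygen, and the group stays on C9, drawn trans to the aldehyde across C5-C9.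

Electronic energy and the level B3LYP-D3(BJ)/def2-SVP hold for every barrier here; gaps of 1.0 kcal/mol or less are left uncalled; the geometries come from the gas phase for both media; the two barriers have one kind of zero: the reactant at its lowest located minimum.

For the 3,5-difluorophenyl member the barrier in the gas phase is 17.9 kcal/mol, for the trimethylsilyl member it is 25.4 kcal/mol: the two lie 7.5 kcal/mol apart, and the 3,5-difluorophenyl member has the lower barrier.

The barriers in a conductor-like polarizable continuum model of toluene are 17.2 kcal/mol for the 3,5-difluorophenyl member and 24.7 kcal/mol for the trimethylsilyl member; the 3,5-difluorophenyl member's is the lower by 7.5 kcal/mol.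

From the gas phase to the conductor-like model of toluene the 3,5-difluorophenyl member's barrier moves by -0.7 kcal/mol and the trimethylsilyl member's by -0.7 kcal/mol: taken as the trimethylsilyl member's barrier less the 3,5-difluorophenyl member's, the gap is +7.5 kcal/mol before the change and after, no move to the tenth.

Over 368 counted pairs, made of 264 reactions of this class, a single barrier moves by a median of 1.0 kcal/mol, the gap of a pair by a median of 0.2 kcal/mol, signs left aside; eight of ten gaps keep within 0.5 kcal/mol; among the 296 pairs with a called gap in the gas phase the order is the same in the conductor-like model of toluene for 289, the other way round for none and too close to call for 7; this pair is one of those counted.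

Turning to a further pair of the class, the gap in the gas phase stands for the gap in the conductor-like model of toluene, give or take 0.5 kcal/mol in eight cases of ten; a barrier by itself moves by 1.0 kcal/mol in the median, at least twice as far as a gap (0.2 kcal/mol); none of these numbers says how accurate the continuum model is.

For this pair the gap's move is 0.0 kcal/mol: within the 0.5 kcal/mol of eight in ten; the 3,5-difluorophenyl member has the lower barrier in the gas phase and in the conductor-like model of toluene alike: the order holds.

How often such an estimate holds was counted on some computed cases of the class; for further cases it may hold less often.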